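Before any number is trusted, the structures have to be read. The reactant `N[CH:6]1[N:8]=[N:9][O:2][CH2:3]1` is a ring of five atoms as drawn: C6, N8, N9, O2 and C3. An amino group sits on C6, next to N8; C3 is a methylene group bonded to O2; N8 and N9 share a double bond. The products are `N[CH:6]=[CH2:3]`, which keeps the amino group on C6, and `[N+:9](=[N-:8])=[O:2]`, a chain of three atoms with formal charges on N9 and N8.

What has to happen to get from one side to the other? C6-N8 breaks and C3-O2 breaks. C6-C3 and N9-O2 each rise to a double bond, and the chain N8, N9, O2 leaves as one molecule. At the saddle point the reacting atoms form a ring of five atoms.

A drawing carries no energy. How high is the barrier for opening this ring, and from which point is it counted? A convention has to stand before any value: what follows is electronic energy at B3LYP-D3(BJ)/def2-SVP in the gas phase wherever nothing else is named, with each barrier counted from the minimum at the reactant end of the path. The saddle point and the minima on both sides of it were optimised there; every other level named below is a single point on those structures.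

With that settled, the climb out of the reactant comes out as a 30.8 kcal/mol barrier in electronic energy above the minimum at the reactant end of the path at B3LYP-D3(BJ)/def2-SVP in the gas phase. And what separates the two ends? The computed answer is a 1.1 kcal/mol reaction energy in electronic energy between the minima at the two ends of the path at B3LYP-D3(BJ)/def2-SVP in the gas phase.

How much of such a number belongs to the molecule and how much to the level chosen? The only way to know is to ask again, level by level.

Start with the same name, written without its added term. For the barrier the single points give a 31.4 kcal/mol barrier in electronic energy above the minimum at the reactant end of the path at B3LYP/def2-SVP//B3LYP-D3(BJ)/def2-SVP in the gas phase, and for the two ends a -0.1 kcal/mol reaction energy in electronic energy between the minima at the two ends of the path at B3LYP/def2-SVP//B3LYP-D3(BJ)/def2-SVP in the gas phase. Set against the geometry's own level, in electronic energy in the gas phase, the change from B3LYP-D3(BJ)/def2-SVP to B3LYP/def2-SVP//B3LYP-D3(BJ)/def2-SVP moves the barrier, counted from the minimum at the reactant end of the path, by 0.6 kcal/mol, which counts as about the same.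

What of a level with another name and another basis set? Here one finds a 42.0 kcal/mol barrier in electronic energy above the minimum at the reactant end of the path at M06-2X/def2-TZVP//B3LYP-D3(BJ)/def2-SVP in the gas phase, beside a 5.7 kcal/mol reaction energy in electronic energy between the minima at the two ends of the path at M06-2X/def2-TZVP//B3LYP-D3(BJ)/def2-SVP in the gas phase. In electronic energy in the gas phase, the change from B3LYP-D3(BJ)/def2-SVP to M06-2X/def2-TZVP//B3LYP-D3(BJ)/def2-SVP raises the barrier, counted from the minimum at the reactant end of the path, by 11.2 kcal/mol.

One level is still to be asked. On the same structures it returns a 41.2 kcal/mol barrier in electronic energy above the minimum at the reactant end of the path at ωB97M-V/def2-TZVP//B3LYP-D3(BJ)/def2-SVP in the gas phase, with a 7.5 kcal/mol reaction energy in electronic energy between the minima at the two ends of the path at ωB97M-V/def2-TZVP//B3LYP-D3(BJ)/def2-SVP in the gas phase. In electronic energy in the gas phase, the change from B3LYP-D3(BJ)/def2-SVP to ωB97M-V/def2-TZVP//B3LYP-D3(BJ)/def2-SVP raises the barrier, counted from the minimum at the reactant end of the path, by 10.4 kcal/mol.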